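I start with the bonds, and I read them off the drawing: `CCOC(=O)C(C)(C)[c:9]1[n:3][s:1][c:5](=O)[o:4]1>>CCOC(=O)C(C)(C)[C:9]#[N+:3][S-:1].O=[C:5]=[O:4]`. C9-O4 breaks. S1-C5 breaks. Those are the two bonds I have to lose, and both belong to the ring. The left side holds a five-membered ring. I walk around it by label: S1, N3, C9, O4, C5, and back to S1. C5 also carries the oxygen outside the ring. C9 bears the side chain, a carbon with two methyl groups and the ethyl ester group.

Cutting the two bonds splits the ring into two fragments. One fragment is C5 with its two oxygens, and that is `O=[C:5]=[O:4]`. The other is the side chain with C9, N3 and S1 in a row, and that is `CCOC(=O)C(C)(C)[C:9]#[N+:3][S-:1]`. S1 stays on N3, and N3 stays on C9. C9-N3 ends up drawn as a triple bond, with a formal plus charge on N3 and a formal minus charge on S1. C5-O4 rises to a double bond. The step drawn here, read from left to right, is a loss of carbon dioxide from a 1,3,4-oxathiazol-2-one to a nitrile sulfide.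

That settles the drawing, and now I want numbers. How high is the barrier? From which point do I count it? What happens to it when I keep the structures and change the level? And where does the step end, in energy?

A number needs a convention. I fix that now: the level is ωB97M-V/def2-TZVP//B3LYP-D3(BJ)/def2-SVP in the gas phase and the energies are given in electronic energy, unless something else is named; a barrier is counted from the reactant at its lowest located minimum. For this saddle point the calculation finds a 39.4 kcal/mol barrier in electronic energy above the reactant at its lowest located minimum at ωB97M-V/def2-TZVP//B3LYP-D3(BJ)/def2-SVP in the gas phase.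

I check the starting point next. The path itself has a minimum at its reactant end, and that minimum is a starting point of its own. Counted from it, the saddle point has a 39.4 kcal/mol barrier in electronic energy above the minimum at the reactant end of the path at ωB97M-V/def2-TZVP//B3LYP-D3(BJ)/def2-SVP in the gas phase.

Now the level. I hold the structures still and let the energy method change. Keeping the structures of the saddle point and of the minima on both sides as B3LYP-D3(BJ)/def2-SVP gave them, the barrier in electronic energy above the reactant at its lowest located minimum in the gas phase is 32.6 kcal/mol at B3LYP-D3(BJ)/def2-SVP, 32.8 kcal/mol at B3LYP-D3(BJ)/6-31G(d), 39.5 kcal/mol at M06-2X/6-31G(d), 38.5 kcal/mol at M06-2X/def2-TZVP and 39.4 kcal/mol at ωB97M-V/def2-TZVP. I measure each shift against the geometry's own level. Going from B3LYP-D3(BJ)/def2-SVP to B3LYP-D3(BJ)/6-31G(d)//B3LYP-D3(BJ)/def2-SVP, in electronic energy in the gas phase, moves the barrier, counted from the reactant at its lowest located minimum, by 0.2 kcal/mol, which counts as about the same. I take the next one. Going from B3LYP-D3(BJ)/def2-SVP to M06-2X/6-31G(d)//B3LYP-D3(BJ)/def2-SVP, in electronic energy in the gas phase, raises the barrier, counted from the reactant at its lowest located minimum, by 6.9 kcal/mol. And the last one. Going from B3LYP-D3(BJ)/def2-SVP to M06-2X/def2-TZVP//B3LYP-D3(BJ)/def2-SVP, in electronic energy in the gas phase, raises the barrier, counted from the reactant at its lowest located minimum, by 5.9 kcal/mol.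

I leave the barrier and turn to where the step leads. One molecule has become two. I write down a reaction energy of 10.3 kcal/mol in electronic energy between the minima at the two ends of the path at B3LYP-D3(BJ)/def2-SVP in the gas phase. I close on a reaction energy of 18.7 kcal/mol in electronic energy between the minima at the two ends of the path at ωB97M-V/def2-TZVP//B3LYP-D3(BJ)/def2-SVP in the gas phase.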